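One ring skeleton, two exits, and the exits differ by the geometry of one double bond. I write the E-alkene path as `CCC(=O)[C:5]1=[CH:7][C@@H:8](c2ccccc2)[N:4]=[N:2][CH2:3]1>>CCC(=O)[C:5](/[CH:7]=[CH:8]/c1ccccc1)=[CH2:3].[N:4]#[N:2]`. I write the Z-alkene path as `CCC(=O)[C:5]1=[CH:7][C@H:8](c2ccccc2)[N:4]=[N:2][CH2:3]1>>CCC(=O)[C:5](/[CH:7]=[CH:8]\c1ccccc1)=[CH2:3].[N:4]#[N:2]`. The two drawn reactants are `CCC(=O)[C:5]1=[CH:7][C@@H:8](c2ccccc2)[N:4]=[N:2][CH2:3]1` and `CCC(=O)[C:5]1=[CH:7][C@H:8](c2ccccc2)[N:4]=[N:2][CH2:3]1`, with opposite stereo marks at C8. These are mirror images, and either enantiomer can take either path.

I read the ring atom by atom. It has six members: C3, N2, N4, C8, C7 and C5. C8 carries the phenyl group and one hydrogen. C5 carries the propanoyl group. C3 is a methylene. N2 and N4 are joined by a double bond, and C5 and C7 by another.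

Now the bonds. On both paths C8-N4 breaks and C3-N2 breaks. That is two bonds broken, and the pair of nitrogen atoms leaves as dinitrogen, with N2-N4 ending as its triple bond. C7-C5 drops to a single bond. C8-C7 and C5-C3 each rise to a double bond. The propanoyl group is drawn alike on both sides.

The open chain that remains is `[CH2:3]=[C:5](/[CH:7]=[CH:8]/c1ccccc1)C(=O)CC` on one path and `[CH2:3]=[C:5](/[CH:7]=[CH:8]\c1ccccc1)C(=O)CC` on the other. I see one difference in the products: the C8-C7 double bond is E in the first and Z in the second.

The bond list gives me the same entries twice, and I have three questions left. How far have the two breaking bonds gone at each transition state? How high is each barrier? Which distance tells the two saddle points apart?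

I fix my measure of bond change now: bond orders are Wiberg bond orders in the IAO basis, at B3LYP-D3(BJ)/def2-SVP.

I start with the E-alkene path and go to its saddle point. The optimised structure has C8-N4 at 1.92 Å and C3-N2 at 1.64 Å at the E-alkene transition state. The two breaking bonds have made 31% of their change in bond order on average.

Now the Z-alkene path, with C8-N4 and C3-N2 again. Its saddle point has C8-N4 at 1.99 Å and C3-N2 at 1.67 Å at the Z-alkene transition state. The two breaking bonds have made 36% of their change in bond order on average.

Where do these two saddle points stand on the way from ring to open chain? The transition state is early in both paths.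

Next come the heights. Barriers are counted from the reactant at its lowest located minimum; unless something else is named they are given in electronic energy, in the gas phase, at ωB97M-V/def2-TZVP//B3LYP-D3(BJ)/def2-SVP. In the calculation, from the Z-alkene path to the E-alkene path the barrier in electronic energy above the reactant at its lowest located minimum at ωB97M-V/def2-TZVP//B3LYP-D3(BJ)/def2-SVP in the gas phase goes down by 4.0 kcal/mol, from 12.7 kcal/mol to 8.7 kcal/mol. On the fork itself, the E-alkene path is favoured over the Z-alkene path, of the paths computed.

What sets the two paths apart? I begin at the far end, with the products and dinitrogen. The reaction energy in electronic energy between the separate, relaxed molecules of the two sides at ωB97M-V/def2-TZVP//B3LYP-D3(BJ)/def2-SVP in the gas phase on the Z-alkene path, -36.7 kcal/mol, and that on the E-alkene path, -36.8 kcal/mol, are about the same.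

I take a second pair of barriers beside the first: the barrier in electronic energy above the reactant at its lowest located minimum at B3LYP-D3(BJ)/def2-SVP in the gas phase on the E-alkene path, 5.2 kcal/mol, is lower than that on the Z-alkene path, 8.0 kcal/mol.

Back to the saddle points, one distance at a time. The two paths are about the same in the C3-N2 distance and the synchronicity, all at the transition state. That leaves me with the bond at the carbon carrying the phenyl group. C8-N4 at the E-alkene transition state, 1.92 Å, is shorter than that bond at the Z-alkene transition state, 1.99 Å.

Does the barrier go along with the C8-N4 distance at the transition state?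

In this pair the lower barrier in electronic energy above the reactant at its lowest located minimum at ωB97M-V/def2-TZVP//B3LYP-D3(BJ)/def2-SVP in the gas phase goes with the shorter C8-N4 distance at the transition state.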